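What the forecaster could see on our board is the structures and the bonds that change; what it could not see is any number from the calculation. Let us draw the step: `Fc1ccccc1[C:4]1=[C:7](F)[C:8](=[O:9])[C:6](=[O:10])[O:2]1>>[O+:10]#[C-:6].Fc1ccccc1[C:4](=[O:2])[C:7](F)=[C:8]=[O:9]`

The step drawn here, read from left to right, is a loss of carbon monoxide from a furan-2,3-dione to an alpha-oxoketene.

We read the left side slowly. The ring has five atoms: O2, C4, C7, C8 and C6. C4 carries the fluorophenyl group, C7 carries a fluorine, and C8 and C6 each carry a carbonyl oxygen, O9 and O10. On the right, C6 and O10 stand apart as carbon monoxide, and the four ring atoms that stay have opened into a chain that still holds O9. Two bonds break, O2-C6 and C6-C8. O2-C4 rises to a double bond, C7-C4 drops to a single bond, C8-C7 rises to a double bond, and C6-O10 rises to a triple bond.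

Now we follow the forecaster from those drawings. The forecaster reasoned that O2-C6 should give way first. It reasoned that the electron pair on O2 would push into C4 as that bond loosens. It expected O2-C6 to be the more stretched of the two at the transition state. The forecaster expected C6-C8 to trail and to be only moderately stretched. It argued that cleaving that bond should require the departing carbon to have gathered its lone pair already. The forecaster judged that the strongly bound leaving molecule should make the step exergonic, and that this would let the transition state sit near the middle. The forecaster expected a barrier that heating could cross.

Now the height of the climb. The setting, unless another is named: free energy (low modes after Grimme, 1 M), ωB97M-V/def2-TZVP//B3LYP-D3(BJ)/def2-SVP, the gas phase, with a barrier measured from the reactant at its lowest located minimum. In the calculation, on the geometries optimised at B3LYP-D3(BJ)/def2-SVP, the saddle point's and those of the minima on both sides, the barrier in free energy (low modes after Grimme, 1 M) above the reactant at its lowest located minimum in the gas phase comes to 30.1 kcal/mol at B3LYP-D3(BJ)/def2-SVP, 27.7 kcal/mol at M06-2X/6-311+G(d,p), 31.2 kcal/mol at M06-2X/6-31G(d), 34.8 kcal/mol at PBE0-D3(BJ)/def2-TZVP and 27.7 kcal/mol at ωB97M-V/def2-TZVP. The blind forecast of 28.0 kcal/mol for the barrier in free energy (low modes after Grimme, 1 M) above the reactant at its lowest located minimum at ωB97M-V/def2-TZVP//B3LYP-D3(BJ)/def2-SVP in the gas phase proved 0.3 kcal/mol too high, which counts as a hit. Across the whole step the calculation has a reaction energy that comes to 8.2 kcal/mol between the separate, relaxed molecules of the two sides, in free energy (low modes after Grimme, 1 M) at ωB97M-V/def2-TZVP//B3LYP-D3(BJ)/def2-SVP in the gas phase. The forecaster's guess that the step would be exergonic does not hold at this level.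

We turn to the geometry of the ring as it comes apart. The path opens with O2-C6 measuring 1.38 Å at the reactant end of the path and reaches O2-C6 measuring 2.22 Å at the transition state. The forecast of 2.00 Å for O2-C6 proved 0.22 Å too short. The second breaking bond runs from C6-C8 measuring 1.55 Å at the reactant end of the path to C6-C8 measuring 2.20 Å at the transition state. The forecast of 1.72 Å for C6-C8 proved 0.48 Å too short.

To ask how far each bond has come, we need a scale. The charges are IAO charges and the bond orders are of Wiberg's kind, in the IAO basis, at B3LYP-D3(BJ)/def2-SVP. On that scale we read an O2-C6 bond order of 0.16 at the transition state and a C6-C8 bond order of 0.27. Along the chain that stays, the saddle point has an O2-C4 bond order of 1.63, a C7-C4 bond order of 1.14 and a C8-C7 bond order of 1.43. Along the path O2-C6 changes before C6-C8, and along the path the bonds change in one stage. The two breaking bonds show a synchronicity of 0.90 at the transition state. O2-C6 has made 85% of its change in bond order at the transition state, and C6-C8 has made 69% of its change in bond order. The two breaking bonds have made 77% of their change in bond order on average. The blind forecast that the transition state would be central does not hold: the transition state is late.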